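Begin with the ring of six reacting atoms at the saddle point, and read its members off the reaction as drawn: `Cl[C:9]([CH:2]=[CH2:1])=[CH2:4].Fc1ccc(C[CH:6]=[O:5])cc1>>Fc1ccc(C[C@@H:6]2[CH2:1][CH:2]=[C:9](Cl)[CH2:4][O:5]2)cc1`. Go round it and you meet C1, C2, C9 and C4, all from the chlorinated diene, and then O5 and C6, the two atoms of the aldehyde's carbonyl group. What has to change between the two sides? C1-C6 forms, and C4-O5 forms. C1-C2 drops to a single bond, C9-C4 drops to a single bond, and C6-O5 drops to a single bond. C2-C9 rises to a double bond. The chlorine stays on C9 throughout, and the fluorinated benzyl group stays on C6. The step drawn here, read from left to right, is a hetero-Diels-Alder reaction of a diene with a heterodienophile.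

Where was the saddle point located? The calculation finds it, endo in shape, at B3LYP-D3(BJ)/def2-SVP, and the minima on both sides were optimised at that same level. Every other level you meet in this case is a single point on those very geometries.

Here are the open questions. How high is the barrier at each level? How large is the reaction energy? How far does each barrier stand from the one at the geometry's own level? Unless something else is named, an energy here is an electronic energy at B3LYP-D3(BJ)/def2-SVP in the gas phase and a barrier is counted from the separated molecules.

Start from the geometry's own level, then. Your reference is an 18.1 kcal/mol barrier at B3LYP-D3(BJ)/def2-SVP in the gas phase, in electronic energy, above the separated molecules. Alongside it, note a reaction energy of -28.6 kcal/mol at B3LYP-D3(BJ)/def2-SVP in the gas phase, in electronic energy, between the separate, relaxed molecules of the two sides.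

Now change the basis set and leave everything else alone. What does B3LYP-D3(BJ)/6-31G(d) give? You write down a 17.6 kcal/mol barrier at B3LYP-D3(BJ)/6-31G(d)//B3LYP-D3(BJ)/def2-SVP in the gas phase, in electronic energy, above the separated molecules. Beside that barrier stands a reaction energy of -29.2 kcal/mol at B3LYP-D3(BJ)/6-31G(d)//B3LYP-D3(BJ)/def2-SVP in the gas phase, in electronic energy, between the separate, relaxed molecules of the two sides. How does this sit against your reference? Set against B3LYP-D3(BJ)/def2-SVP, B3LYP-D3(BJ)/6-31G(d)//B3LYP-D3(BJ)/def2-SVP moves the barrier, counted from the separated molecules, by 0.5 kcal/mol: the two values count as about the same; both barriers are in electronic energy in the gas phase.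

Next, stay with that basis set and take B3LYP/6-31G(d). What is the barrier now? The calculation arrives at a 29.6 kcal/mol barrier at B3LYP/6-31G(d)//B3LYP-D3(BJ)/def2-SVP in the gas phase, in electronic energy, above the separated molecules. For the reaction you then have a reaction energy of -22.8 kcal/mol at B3LYP/6-31G(d)//B3LYP-D3(BJ)/def2-SVP in the gas phase, in electronic energy, between the separate, relaxed molecules of the two sides. And the shift? Set against B3LYP-D3(BJ)/def2-SVP, B3LYP/6-31G(d)//B3LYP-D3(BJ)/def2-SVP raises the barrier, counted from the separated molecules, by 11.5 kcal/mol; both barriers are in electronic energy in the gas phase.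

Now a second functional, back on the basis set of the geometry: PBE0-D3(BJ)/def2-SVP. Here you note a 16.8 kcal/mol barrier at PBE0-D3(BJ)/def2-SVP//B3LYP-D3(BJ)/def2-SVP in the gas phase, in electronic energy, above the separated molecules. For the reaction you note a reaction energy of -37.3 kcal/mol at PBE0-D3(BJ)/def2-SVP//B3LYP-D3(BJ)/def2-SVP in the gas phase, in electronic energy, between the separate, relaxed molecules of the two sides. And against your reference? Set against B3LYP-D3(BJ)/def2-SVP, PBE0-D3(BJ)/def2-SVP//B3LYP-D3(BJ)/def2-SVP lowers the barrier, counted from the separated molecules, by 1.3 kcal/mol; both barriers are in electronic energy in the gas phase.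

Last comes a third functional with a basis set of its own. Which barrier belongs to it? You write a 24.0 kcal/mol barrier at M06-2X/6-311+G(d,p)//B3LYP-D3(BJ)/def2-SVP in the gas phase, in electronic energy, above the separated molecules. Next to it goes a reaction energy of -30.4 kcal/mol at M06-2X/6-311+G(d,p)//B3LYP-D3(BJ)/def2-SVP in the gas phase, in electronic energy, between the separate, relaxed molecules of the two sides. One final question: how far does this barrier stand from your reference? Set against B3LYP-D3(BJ)/def2-SVP, M06-2X/6-311+G(d,p)//B3LYP-D3(BJ)/def2-SVP raises the barrier, counted from the separated molecules, by 5.9 kcal/mol; both barriers are in electronic energy in the gas phase.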